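How high is the barrier of the step below, and how many different numbers can one saddle point carry under that name?

`Cc1ccc([C:3]#[N+:2][CH-:1][C:8](C(F)(F)F)=[CH2:9])cc1>>Cc1ccc([C:3]2=[N:2][CH:1]=[C:8](C(F)(F)F)[CH2:9]2)cc1`

C3 carries a benzene ring with a methyl group opposite the point of attachment, and a triple bond joins it to N2. N2 bears the formal positive charge. C1 bears the formal negative charge and one hydrogen, and it is bonded to both N2 and C8. C8 carries the trifluoromethyl group and a double bond to the methylene end C9. The one bond that forms joins C3 to C9. C1-C8 rises to a double bond, and C8-C9 drops to a single bond. C3-N2 is triple in the reactant and double in the product. The product as drawn has a five-membered ring containing one nitrogen atom. As drawn, from left to right, this step is a 1,5-electrocyclisation of a C-vinyl nitrile ylide.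

How high does the saddle point stand above the reactant end? How far does that number move when the kind of energy changes, when the level changes, and when a continuum solvent model comes in?

Unless something else is named, barriers are counted from the minimum at the reactant end of the path and given in electronic energy, in the gas phase, at ωB97M-V/def2-TZVP//B3LYP-D3(BJ)/def2-SVP. The calculation gives a barrier of 9.4 kcal/mol in electronic energy above the minimum at the reactant end of the path at ωB97M-V/def2-TZVP//B3LYP-D3(BJ)/def2-SVP in the gas phase. Next in the series comes a barrier of 9.1 kcal/mol in electronic energy with zero-point energy above the minimum at the reactant end of the path at ωB97M-V/def2-TZVP//B3LYP-D3(BJ)/def2-SVP in the gas phase. Then comes a barrier of 8.5 kcal/mol in enthalpy above the minimum at the reactant end of the path at ωB97M-V/def2-TZVP//B3LYP-D3(BJ)/def2-SVP in the gas phase. Going on to free energy, the harmonic treatment yields a barrier of 10.3 kcal/mol in free energy (harmonic, 1 atm) above the minimum at the reactant end of the path at ωB97M-V/def2-TZVP//B3LYP-D3(BJ)/def2-SVP in the gas phase. A different handling of the low modes yields a barrier of 9.8 kcal/mol in free energy (low modes after Grimme, 1 atm) above the minimum at the reactant end of the path at ωB97M-V/def2-TZVP//B3LYP-D3(BJ)/def2-SVP in the gas phase. The standard state of a free energy for a dissolved species is the reference concentration to which that free energy refers. With the standard state changed, the harmonic treatment stands at a barrier of 10.3 kcal/mol in free energy (harmonic, 1 M) above the minimum at the reactant end of the path at ωB97M-V/def2-TZVP//B3LYP-D3(BJ)/def2-SVP in the gas phase, and the low-mode treatment at a barrier of 9.8 kcal/mol in free energy (low modes after Grimme, 1 M) above the minimum at the reactant end of the path at ωB97M-V/def2-TZVP//B3LYP-D3(BJ)/def2-SVP in the gas phase.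

For the next question the geometries stay as they are, and only the level of the energy changes. The barrier in electronic energy above the minimum at the reactant end of the path in the gas phase, always with the saddle point and the minima on both sides as optimised at B3LYP-D3(BJ)/def2-SVP, comes to 11.5 kcal/mol at B3LYP-D3(BJ)/def2-SVP, 11.5 kcal/mol at M06-2X/6-31G(d), 12.2 kcal/mol at M06-2X/def2-TZVP and 9.4 kcal/mol at ωB97M-V/def2-TZVP. Set against the geometry's own level, from B3LYP-D3(BJ)/def2-SVP to M06-2X/6-31G(d)//B3LYP-D3(BJ)/def2-SVP the barrier, counted from the minimum at the reactant end of the path, moves by 0.0 kcal/mol: the two values count as about the same; both barriers are in electronic energy in the gas phase. Likewise, from B3LYP-D3(BJ)/def2-SVP to M06-2X/def2-TZVP//B3LYP-D3(BJ)/def2-SVP the barrier, counted from the minimum at the reactant end of the path, moves by 0.7 kcal/mol: the two values count as about the same; both barriers are in electronic energy in the gas phase.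

Continuum solvent models come last, with one medium under two models and then a second medium under the same two. At B3LYP-D3(BJ)/def2-SVP, in electronic energy, a conductor-like polarizable continuum model of acetonitrile in place of the gas phase moves the barrier, counted from the minimum at the reactant end of the path, by 0.4 kcal/mol: the two values count as about the same. The second model of that medium follows: at B3LYP-D3(BJ)/def2-SVP, in electronic energy, the SMD (solvation model based on density) continuum model of acetonitrile in place of the gas phase moves the barrier, counted from the minimum at the reactant end of the path, by 0.2 kcal/mol: the two values count as about the same. Turning to the other medium, at B3LYP-D3(BJ)/def2-SVP, in electronic energy, a conductor-like polarizable continuum model of toluene in place of the gas phase moves the barrier, counted from the minimum at the reactant end of the path, by 0.2 kcal/mol: the two values count as about the same. Its second model completes the series: at B3LYP-D3(BJ)/def2-SVP, in electronic energy, the SMD (solvation model based on density) continuum model of toluene in place of the gas phase moves the barrier, counted from the minimum at the reactant end of the path, by 0.4 kcal/mol: the two values count as about the same.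

The step leads to the ring drawn on the right. The path has a reaction energy that comes to -43.9 kcal/mol in electronic energy between the minima at the two ends of the path at B3LYP-D3(BJ)/def2-SVP in the gas phase. It also has a reaction energy that comes to -51.8 kcal/mol in electronic energy between the minima at the two ends of the path at ωB97M-V/def2-TZVP//B3LYP-D3(BJ)/def2-SVP in the gas phase.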